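The methyl member: `C[C:10]1=[CH:8][C@H:11]2[C:5](=O)[O:9][C@:1]1(C(F)(F)F)[CH:4]=[CH:3]2>>O=[C:5]=[O:9].C[c:10]1[c:1](C(F)(F)F)[cH:4][cH:3][cH:11][cH:8]1`. The trifluoromethyl member: `O=[C:5]1[C@H:11]2[CH:3]=[CH:4][C@@:1](C(F)(F)F)([O:9]1)[C:10](C(F)(F)F)=[CH:8]2>>O=[C:5]=[O:9].FC(F)(F)[c:1]1[cH:4][cH:3][cH:11][cH:8][c:10]1C(F)(F)F`. Taken from left to right as drawn, each of the two reactions is a retro-Diels-Alder loss of carbon dioxide from the bicyclic adduct of a 2-pyrone and an alkyne.

The single change between the two structures is the group on C10: a methyl group in the methyl member, a trifluoromethyl group in the trifluoromethyl member. On the left-hand side of each reaction stands one bicyclic molecule. Its six-membered carbon ring runs C1, C10, C8, C11, C3, C4, with double bonds C8-C10 and C3-C4. A lactone bridge of C5 and O9 spans C1 and C11, C5 carries a carbonyl oxygen, and C1 carries a trifluoromethyl group in both members. On the right-hand side stand two molecules: carbon dioxide, made of C5, O9 and the carbonyl oxygen, and a benzene ring built from the six ring carbons. Two bonds break, C11-C5 and C1-O9, and no new pair of atoms is joined. O9-C5 rises to a double bond. C11-C3, C11-C8, C4-C1 and C1-C10 gain double-bond character, and C3-C4 and C8-C10, drawn double on the left-hand side, become ring bonds of the benzene. The changed group is attached to C10 on both sides. On the left-hand side C10 is an end of the double bond C8-C10 and is bonded to C1, an end of the broken bond C1-O9. C11, an end of the broken bond C11-C5, is two ring bonds from C10. On the right-hand side the group is on a benzene carbon adjacent to C1.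

The structures of reactants and products were optimised once, in the gas phase, and both media use them; neither the kind of energy nor the level changes: each number is an electronic reaction energy at B3LYP-D3(BJ)/def2-SVP; both reaction energies are defined alike: the difference between the separate, relaxed molecules of the two sides, with the left-hand side subtracted; which member has the lower, that is the more negative, reaction energy is said only for differences above 1.0 kcal/mol. The reaction energies in the gas phase are -49.1 kcal/mol (the methyl member) and -49.9 kcal/mol (the trifluoromethyl member): a difference of 0.8 kcal/mol, too close to call. In a conductor-like polarizable continuum model of acetonitrile, -46.7 kcal/mol is computed as the reaction energy of the methyl member, -47.8 kcal/mol as that of the trifluoromethyl member: a difference of 1.1 kcal/mol, and the trifluoromethyl member lies lower. The difference, the trifluoromethyl member's reaction energy less the methyl member's, is itself a reaction energy: that of a formal exchange, the trifluoromethyl member's reaction run forwards and the methyl member's run backwards. On going from the gas phase to the conductor-like model of acetonitrile the reaction energy of the methyl member shifts by +2.4 kcal/mol, the one of the trifluoromethyl member by +2.1 kcal/mol; the difference was -0.8 kcal/mol and becomes -1.1 kcal/mol: a change of 0.3 kcal/mol. For 326 counted pairs from 245 reactions of the class, the median sizes are 3.1 kcal/mol for the shift of a reaction energy and 0.3 kcal/mol for the change of a difference; in eight pairs out of ten the change stays at 0.5 kcal/mol or less; a lower member can be named in the gas phase in 247 pairs: in the conductor-like model of acetonitrile the same member is lower in 234, the other in none, and the call is too close in 13; the pairs counted for the class include this pair. If a pair is a new one of this class, the difference in the conductor-like model of acetonitrile can be put equal to the one in the gas phase, a rule that is off by 0.5 kcal/mol or less eight times out of ten; of the 247 ranked pairs the ranking survives in 234; single reaction energies are shifted at least twice as much, 3.1 kcal/mol against 0.3 kcal/mol in the median; the counts compare one setting with the other and give no verdict on the continuum model. For this pair the rule is off by 0.3 kcal/mol, a miss within the 0.5 kcal/mol that covers eight pairs in ten; in the gas phase no lower member can be named, while in the conductor-like model of acetonitrile the trifluoromethyl member lies lower.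

How often such an estimate holds was counted on some computed cases of the class; for further cases it may hold less often.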